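The forecaster could see the structures, the bonds marked as changing and the question. It could see no number from the calculation. The step as drawn is this: `CC(C)(O)[C@H]1[C@]2(C)C=CC(=O)O[C@H]3C[C@@]4(C)[C@H](c5ccoc5)OC(=O)[C@H]5O[C@]54[C@@](C)([C@H]32)[C:6]([O:5][CH2:1][CH:2]=[CH2:7])=[CH:4]1>>CC(C)(O)[C@H]1[C@]2(C)C=CC(=O)O[C@H]3C[C@@]4(C)[C@H](c5ccoc5)OC(=O)[C@H]5O[C@]54[C@@](C)([C@H]32)[C:6](=[O:5])[C@@H:4]1[CH2:7][CH:2]=[CH2:1]`

As drawn, the step is a Claisen shift of an allyl enol ether.

Read off the drawing, the reactant has O5 on the ring carbon C6, and C6 is double-bonded to C4. O5 carries the three-carbon chain C1, C2, C7, with the double bond at its far end. C1-O5 breaks and C7-C4 forms. In the product C6 is a ketone carbon and C4 carries the allyl group. The carbon next to C4 bears the hydroxyisopropyl group, and the other neighbour of C6 is a carbon with a methyl group.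

The forecaster reasoned from the barrier of the unsubstituted parent. It reasoned that alkyl groups on the vinyl unit would stabilise a polar, dissociative transition state. It also expected the new ketone to give a strong driving force. Against that, the forecaster argued that the hydroxyisopropyl group beside C4 and the rigid polycyclic framework would offset much of the gain. The forecaster concluded that the barrier should lie slightly below the parent value. It expected C1-O5 to be stretched somewhat past the parent's value because the enol ether should favour dissociative character. It also expected the surroundings of C4 to keep C7-C4 long.

Behind both geometries and energies stands a neural network potential named OrbMol v2. Counting starts at the reactant-side minimum, in gas-phase electronic energy, unless said otherwise.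

On the energy of the whole step, the computation yields a reaction energy of -15.8 kcal/mol between the path's two minima. The climb comes out as a 36.9 kcal/mol barrier. The blind guess of 29.0 kcal/mol for the barrier lay 7.9 kcal/mol too low. The path was followed from one starting conformer.

Now the bonds. Wiberg bond orders come from GFN2-xTB. In the reactant O5-C6 is drawn single and C6-C4 double, and in the product these two are swapped. The saddle point has an O5-C6 bond order of 1.39 at the saddle and a C6-C4 bond order of 1.43. In the reactant C2-C1 is drawn single and C7-C2 double, and in the product these two are swapped as well. On this side of the ring of reacting atoms, the saddle point shows a C2-C1 bond order of 1.38 at the transition state and a C7-C2 bond order of 1.54.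

The new bond comes next. The product has C7-C4 at 1.55 Å at the path's product end. The saddle point has a C7-C4 bond order of 0.33 in the transition structure. Its geometry shows C7-C4 of length 2.24 Å at the saddle, and the guess of 2.30 Å for C7-C4 proved 0.06 Å too long.

That leaves the bond that breaks. The reactant has C1-O5 at 1.42 Å in the path's first minimum. The saddle point has a C1-O5 bond order of 0.43 at the transition state. The optimised structure there shows C1-O5 at 1.92 Å at the saddle point. The forecast of 2.00 Å for C1-O5 ended up 0.08 Å too long. The potential mimics ωB97M-V/def2-TZVPD. To agree with DFT on steps of this kind, the energy of the saddle point was lowered by three tenths of a kcal/mol.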